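In `C[Se@:9](=[O:1])[C:3]1(C#N)CCC[CH2:7]1>>C[Se:9][OH:1].N#C[C:3]1=[CH:7]CCC1`, which bonds have to be made and broken? H7-O1 forms, while H7-C7 and C3-Se9 break. As drawn, from left to right, this step is a selenoxide syn elimination.

Now look at the reactant with me, `C[Se@:9](=[O:1])[C:3]1(C#N)CCC[CH2:7]1`. You have a saturated carbon ring of five atoms. What sits on C3? This ring carbon bears a cyano group and Se9, and it carries no hydrogen. Se9 bears a methyl group and a double bond to O1, and it is drawn as a stereocentre. Where does H7 come from? C7 is a methylene carbon, the ring neighbour of C3, and H7 is one of its two hydrogens. Which atoms do the changes touch? You need C3, C7, H7, O1 and Se9. At the saddle point these reacting atoms form a ring of five atoms. What do you get out? You get two molecules. In `C[Se:9][OH:1]`, O1 now bears the former H7, and Se9-O1 drops to a single bond. In `N#C[C:3]1=[CH:7]CCC1`, C7-C3 rises to a double bond, and C7 now bears one hydrogen.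

Gas phase, electronic energies, barriers from the reactant at its lowest located minimum; the geometries come from B3LYP-D3(BJ)/def2-SVP. At B3LYP/def2-SVP this step's barrier is 15.6 kcal/mol, at B3LYP-D3(BJ)/def2-SVP 16.8 kcal/mol: a move by +1.2 kcal/mol. Over 151 steps of the class, computed alike, that change has a median of +0.8 kcal/mol; its middle eight tenths run from +0.1 kcal/mol to +1.9 kcal/mol: this step lies inside that span. The median move of the class, +0.8 kcal/mol, falls short of the allowance in size, so the allowance weighs more; for a next step computed alike, put the B3LYP-D3(BJ)/def2-SVP barrier at the B3LYP/def2-SVP barrier plus the class's median, allowance 1.1 kcal/mol: for eight of ten or more of the counted steps the allowance was enough. Taken as it is, this step's barrier at B3LYP/def2-SVP misses the one at B3LYP-D3(BJ)/def2-SVP by 1.2 kcal/mol; adding the median gives 16.4 kcal/mol and leaves 0.4 kcal/mol: within the allowance. This step does not belong to the 151 steps counted. On the same geometries the more reliable ωB97M-V/def2-TZVP gives this step a barrier of 26.7 kcal/mol.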